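In the sulfine `C[C:9](C)=[S+:3][O-:5]` the carbon C9 carries two methyl groups and is double-bonded to S3, which bears O5. In the alkyne `O=[N+]([O-])c1cccc([C:6]#[CH:7])c1` the end carbon C7 carries hydrogen, while C6 carries a phenyl ring with a nitro group in the meta position. The step as drawn is `C[C:9](C)=[S+:3][O-:5].O=[N+]([O-])c1cccc([C:6]#[CH:7])c1>>C[C:9]1(C)[S:3][O:5][C:6](c2cccc([N+](=O)[O-])c2)=[CH:7]1`. As drawn, from left to right, this step is a 1,3-dipolar cycloaddition of a sulfine (a thiocarbonyl oxide) to an alkyne. Two new bonds form, C9-C7 and O5-C6, and C9-S3 drops to a single bond. The product is a five-membered ring of C9, S3, O5, C6 and C7, with a double bond between C6 and C7.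

From these structures the forecaster reasoned that the two methyl groups would push electron density toward C9. It reasoned, probably mistakenly, that this would make C9 the nucleophilic end of the dipole; in a sulfine that end is usually taken to be the oxygen. The meta nitro group was expected to lower the acceptor orbital of the alkyne, and C7 was expected to be the more electrophilic end. The forecaster thought the dipole not especially polarized, and it expected this to work against the step. For the energy of the whole step, the forecaster reasoned that giving up the triple bond and the carbon-sulfur double bond for two new sigma bonds and a carbon-carbon double bond would release energy. Relief of the charge separation in the sulfine should help further. A weak sulfur-oxygen single bond in the ring should offset part of this gain.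

The level is ωB97M-V/def2-TZVP//B3LYP-D3(BJ)/def2-SVP in the gas phase and the energies are given in electronic energy, unless something else is named; a barrier is counted from the separated molecules. The calculation gives a barrier of 23.0 kcal/mol in electronic energy above the separated molecules at ωB97M-V/def2-TZVP//B3LYP-D3(BJ)/def2-SVP in the gas phase. Concerning the barrier, the blind forecast of 21.0 kcal/mol for the barrier in electronic energy above the separated molecules at ωB97M-V/def2-TZVP//B3LYP-D3(BJ)/def2-SVP in the gas phase lies 2.0 kcal/mol under the calculated value and counts as a hit.

The same saddle point can be quoted in other kinds of energy. Zero-point energy enters first and yields a barrier of 23.6 kcal/mol in electronic energy with zero-point energy above the separated molecules at ωB97M-V/def2-TZVP//B3LYP-D3(BJ)/def2-SVP in the gas phase. Enthalpy comes next, with a barrier of 23.3 kcal/mol in enthalpy above the separated molecules at ωB97M-V/def2-TZVP//B3LYP-D3(BJ)/def2-SVP in the gas phase. Free energy then brings a barrier of 35.7 kcal/mol in free energy (harmonic, 1 atm) above the separated molecules at ωB97M-V/def2-TZVP//B3LYP-D3(BJ)/def2-SVP in the gas phase. The treatment of low modes after Grimme leads to a barrier of 37.2 kcal/mol in free energy (low modes after Grimme, 1 atm) above the separated molecules at ωB97M-V/def2-TZVP//B3LYP-D3(BJ)/def2-SVP in the gas phase. The standard state of a free energy names the reference at which every species is taken: a fixed pressure for a gas, a fixed concentration for a dissolved species. With the molar standard state come a barrier of 33.8 kcal/mol in free energy (harmonic, 1 M) above the separated molecules at ωB97M-V/def2-TZVP//B3LYP-D3(BJ)/def2-SVP in the gas phase and a barrier of 35.3 kcal/mol in free energy (low modes after Grimme, 1 M) above the separated molecules at ωB97M-V/def2-TZVP//B3LYP-D3(BJ)/def2-SVP in the gas phase.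

The count can also start where the two molecules already lie together. From that zero the calculation arrives at a barrier of 29.0 kcal/mol in electronic energy above the complex of the two partners at ωB97M-V/def2-TZVP//B3LYP-D3(BJ)/def2-SVP in the gas phase. The free energy from the same zero comes to a barrier of 30.9 kcal/mol in free energy (harmonic, 1 atm) above the complex of the two partners at ωB97M-V/def2-TZVP//B3LYP-D3(BJ)/def2-SVP in the gas phase. Counted from the complex of the two partners the barrier in electronic energy at B3LYP-D3(BJ)/def2-SVP in the gas phase is 9.2 kcal/mol higher than counted from the separated molecules. Keep basis-set superposition in mind: with a double-zeta basis, partners that sit close use each other's basis functions, so the complex and the saddle point both come out a few kcal/mol too low relative to the separated molecules.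

The step ends in the ring. The two sides have a -49.5 kcal/mol reaction energy in electronic energy between the separate, relaxed molecules of the two sides at ωB97M-V/def2-TZVP//B3LYP-D3(BJ)/def2-SVP in the gas phase. The blind forecast of -33.0 kcal/mol for the reaction energy in electronic energy between the separate, relaxed molecules of the two sides at ωB97M-V/def2-TZVP//B3LYP-D3(BJ)/def2-SVP in the gas phase lies 16.5 kcal/mol over the calculated value. The path has a -43.4 kcal/mol reaction energy in electronic energy between the minima at the two ends of the path at ωB97M-V/def2-TZVP//B3LYP-D3(BJ)/def2-SVP in the gas phase. The same path also has a -51.6 kcal/mol reaction energy in electronic energy between the minima at the two ends of the path at B3LYP-D3(BJ)/def2-SVP in the gas phase.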